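Start with what the forecaster could see, and what it could see nothing of. It had the two structures, `C[O:9][CH2:1][CH:7](C)[N:6](C)N` and `COC(C)CN(C)N`, the list of bonds that change, the method and the medium. It had no energy, no length and no bond order. You are in the same position for the next few minutes, so look at the drawing with me.

What do the structures tell you? C1 is a methylene carbon that carries the methoxy oxygen O9. Its neighbour C7 carries a methyl group and the nitrogen N6, which itself bears a methyl group and an amino group. In the product the two substituents have changed places. C1-O9 breaks and C7-N6 breaks; C1-N6 forms and C7-O9 forms. The carbon chain stays as it was, and the reacting atoms C1, C7, N6 and O9 make up a ring of four atoms at the saddle point.

How did the forecast run from there? The forecaster pictured a double shift in which oxygen and nitrogen both bridge the two carbons. It reasoned that the lone pairs of the two migrating atoms could help only slightly, and that nothing in the molecule would offer conjugative relief. Two partly broken polar bonds would have to be paid for in one event, so the forecaster expected a barrier beyond the reach of any thermal process. On the energy balance, the forecaster thought the two arrangements should come out almost equal, since a primary ether with a secondary hydrazine is exchanged for the reverse. From that it inferred that the transition state should lie midway, with both migrating atoms bridging about equally. The breaking C7-N6 was expected to be clearly stretched beyond a single bond. The forming C7-O9 was expected to be about as long, and the forecaster guessed it slightly the shorter of the two because oxygen is the smaller atom.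

Now to the optimised saddle point, beginning with its geometry. Where is the nitrogen? The breaking bond starts with C7-N6 at 1.47 Å at the reactant end of the path, and the saddle point has C7-N6 at 1.68 Å at the transition state. The forecast of 2.05 Å for C7-N6 came out 0.37 Å too long. And the oxygen? The optimised structure shows C7-O9 at 2.30 Å, on the way to C7-O9 at 1.42 Å at the product end of the path. For this distance, the blind forecast of 1.98 Å for C7-O9 at the transition state came out 0.32 Å too short. The other two contacts of the ring are C1-N6 at 1.63 Å and C1-O9 at 2.25 Å.

How far has each bond come? One convention before you read on: by bond order is meant the Wiberg bond order in the IAO basis, by charge the IAO charge. On the nitrogen side, C1-N6 has made 70% of its change in bond order at the transition state, and C7-N6 has made 34% of its change in bond order. On the oxygen side, C1-O9 has made 87% of its change in bond order, and C7-O9 has made 11% of its change in bond order. You can follow the oxygen through its charge as well: the calculation finds a charge of -0.38 e on O9 at the reactant end of the path and a charge of -0.73 e on O9 at the transition state. Averaging gives you the position of the saddle point: on average the four forming and breaking bonds stand at 50% of their change in bond order. On that question of position, the blind forecast that the transition state would be central holds: this is a central transition state.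

How high is the climb? A word on the energies: unless something else is named, an energy here is an electronic energy at B3LYP-D3(BJ)/def2-SVP in the gas phase, and a barrier is counted from the minimum at the reactant end of the path. The two ends of the path are separated by a -3.3 kcal/mol reaction energy in electronic energy between the minima at the two ends of the path at B3LYP-D3(BJ)/def2-SVP in the gas phase. At this level those minima lie further apart in energy than the near equality that the forecaster expected. Between them the computed path has an 81.4 kcal/mol barrier in electronic energy above the minimum at the reactant end of the path at B3LYP-D3(BJ)/def2-SVP in the gas phase. As for the height, the blind forecast of 57.0 kcal/mol for the barrier in electronic energy above the minimum at the reactant end of the path at B3LYP-D3(BJ)/def2-SVP in the gas phase came out 24.4 kcal/mol too low.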